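For the step `CS/[CH:2]=[CH:8]/[CH:1]=[CH2:3].COCC[CH:5]=[O:7]>>COCC[C@@H:5]1[CH2:3][CH:1]=[CH:8][C@H:2](SC)[O:7]1`, how far does the barrier differ from level to level when every level is taken on the structures of one optimisation?

The bonds to be made are C3-C5 and C2-O7. C5-O7 drops to a single bond, C3-C1 drops to a single bond and C8-C2 drops to a single bond, while C1-C8 rises to a double bond. C3 is the methylene end of the chain and C2 is the carbon bearing the methylthio group. C5 is the aldehyde carbon bearing the methoxyethyl chain, and O7 is its oxygen. C3 joins C5 and O7 joins C2, so the product holds a ring of six atoms: O7, C2, C8, C1, C3 and C5. The step drawn here, read from left to right, is a hetero-Diels-Alder reaction of a diene with a heterodienophile.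

The saddle point and the minima on both sides were optimised at B3LYP-D3(BJ)/def2-SVP, and every other level is a single point on those structures. At the saddle point the reacting atoms form a ring of six atoms, and the shape is endo. Two questions remain open. What does each other level do to the barrier, and how high is the barrier at each level?

Energies now come into the answer, and unless the sentence names something else, read every energy as electronic energy at B3LYP-D3(BJ)/def2-SVP in the gas phase and every barrier as measured from the separated molecules. Two of the other levels change the basis set alone. In electronic energy in the gas phase, the change from B3LYP-D3(BJ)/def2-SVP to B3LYP-D3(BJ)/6-31G(d)//B3LYP-D3(BJ)/def2-SVP moves the barrier, counted from the separated molecules, by 1.0 kcal/mol: the two values count as about the same. Turning to the triple-zeta basis set, in electronic energy in the gas phase, the change from B3LYP-D3(BJ)/def2-SVP to B3LYP-D3(BJ)/def2-TZVP//B3LYP-D3(BJ)/def2-SVP raises the barrier, counted from the separated molecules, by 3.3 kcal/mol. The remaining two levels bring in another functional. With the basis set held, in electronic energy in the gas phase, the change from B3LYP-D3(BJ)/def2-SVP to ωB97X-D/def2-SVP//B3LYP-D3(BJ)/def2-SVP raises the barrier, counted from the separated molecules, by 3.4 kcal/mol. With the basis set changed as well, in electronic energy in the gas phase, the change from B3LYP-D3(BJ)/def2-SVP to ωB97M-V/def2-TZVP//B3LYP-D3(BJ)/def2-SVP raises the barrier, counted from the separated molecules, by 5.1 kcal/mol.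

The barriers themselves come next, in the same order of levels. The geometry's own level serves as the reference, with a barrier that comes to 17.3 kcal/mol above the separated molecules, in electronic energy at B3LYP-D3(BJ)/def2-SVP in the gas phase. The calculation then has a barrier that comes to 16.3 kcal/mol above the separated molecules, in electronic energy at B3LYP-D3(BJ)/6-31G(d)//B3LYP-D3(BJ)/def2-SVP in the gas phase. The next single point yields a barrier that comes to 20.6 kcal/mol above the separated molecules, in electronic energy at B3LYP-D3(BJ)/def2-TZVP//B3LYP-D3(BJ)/def2-SVP in the gas phase. For the third of the other levels the step shows a barrier that comes to 20.7 kcal/mol above the separated molecules, in electronic energy at ωB97X-D/def2-SVP//B3LYP-D3(BJ)/def2-SVP in the gas phase. The series closes with a barrier that comes to 22.4 kcal/mol above the separated molecules, in electronic energy at ωB97M-V/def2-TZVP//B3LYP-D3(BJ)/def2-SVP in the gas phase.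

What remains is the energy between the two sides of the drawn equation, taken in the same order. The reference here is a -25.6 kcal/mol reaction energy between the separate, relaxed molecules of the two sides, in electronic energy at B3LYP-D3(BJ)/def2-SVP in the gas phase. Next stands a -25.5 kcal/mol reaction energy between the separate, relaxed molecules of the two sides, in electronic energy at B3LYP-D3(BJ)/6-31G(d)//B3LYP-D3(BJ)/def2-SVP in the gas phase. The step then carries a -17.4 kcal/mol reaction energy between the separate, relaxed molecules of the two sides, in electronic energy at B3LYP-D3(BJ)/def2-TZVP//B3LYP-D3(BJ)/def2-SVP in the gas phase. The third of the other levels brings a -31.0 kcal/mol reaction energy between the separate, relaxed molecules of the two sides, in electronic energy at ωB97X-D/def2-SVP//B3LYP-D3(BJ)/def2-SVP in the gas phase. The series ends with a -25.8 kcal/mol reaction energy between the separate, relaxed molecules of the two sides, in electronic energy at ωB97M-V/def2-TZVP//B3LYP-D3(BJ)/def2-SVP in the gas phase.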